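`CC(C)(OC(F)(F)F)[C:8]#[CH:9].Cl[B:5](Cl)[Cl:1]>>CC(C)(OC(F)(F)F)/[C:8](=[CH:9]/[B:5](Cl)Cl)[Cl:1]`

`CCC(C)(C)[C:8]#[CH:9].Cl[B:5](Cl)[Cl:1]>>CCC(C)(C)/[C:8](=[CH:9]/[B:5](Cl)Cl)[Cl:1]`

The two reactions shown share their class: either one, taken from left to right as drawn, is a haloboration of an alkyne, boron and the halogen adding to one side over four centres.

The trifluoromethoxy member and the ethyl member share the same reagent, boron trichloride, and the same kind of alkyne: a terminal triple bond C9-C8, with its hydrogen on C9 and with C8 joined to a carbon that carries two methyl groups. Each left-hand side is that alkyne and boron trichloride as two separate molecules. Each right-hand side is one molecule, an alkene with a dichloroboryl group on C9 and a chlorine on C8. The right-hand side has two bonds that the left-hand side lacks, C9-B5 and C8-Cl1. B5-Cl1 is gone, and C9-C8 is a double bond on the right-hand side where it was triple on the left. The one group that differs is the third substituent on the carbon joined to C8: the trifluoromethoxy member has a trifluoromethoxy group there, attached through its oxygen, and the ethyl member has an ethyl group, attached through its methylene carbon. On both sides of each reaction, that group stands further off from the atoms whose bonds change, with one carbon between it and C8.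

Either member's reaction energy is a difference between the separate, relaxed molecules of the two sides: right-hand side less left-hand side; structures are not part of the comparison: reactants and products are those optimised at B3LYP-D3(BJ)/def2-SVP for both levels; reaction energies are ranked with their signs, the more negative being the lower, and not ranked at 1.0 kcal/mol or less apart; neither the kind of energy nor the medium changes: each number is an electronic reaction energy in the gas phase.

The trifluoromethoxy member has a reaction energy of -16.7 kcal/mol at B3LYP/def2-SVP, the ethyl member one of -15.4 kcal/mol; the difference comes to 1.3 kcal/mol, and the lower value belongs to the trifluoromethoxy member.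

For the reaction energy at B3LYP-D3(BJ)/def2-SVP the calculation returns -24.4 kcal/mol for the trifluoromethoxy member and -23.4 kcal/mol for the ethyl member; neither is named as the lower, since 1.0 kcal/mol is too close to call.

Subtracting the trifluoromethoxy member's reaction energy from the ethyl member's gives the energy of a formal exchange: the ethyl member's reaction forwards, the trifluoromethoxy member's backwards.

On going from B3LYP/def2-SVP to B3LYP-D3(BJ)/def2-SVP the reaction energy of the trifluoromethoxy member shifts by -7.7 kcal/mol, the one of the ethyl member by -8.0 kcal/mol; the difference reads +1.3 kcal/mol at B3LYP/def2-SVP and +1.0 kcal/mol at B3LYP-D3(BJ)/def2-SVP and so changes by 0.3 kcal/mol.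

In this class, where 33 pairs of 38 reactions are counted, a reaction energy shifts by 6.6 kcal/mol in the median, a difference by 1.2 kcal/mol (sizes only); eight in ten differences change by 1.8 kcal/mol at most; ranking is possible at B3LYP/def2-SVP for 25 pairs: at B3LYP-D3(BJ)/def2-SVP the ranking comes out the same in 21, opposite in none, too close to call in 4; this pair was itself counted.

If the pair is a new one of this class, take the difference as it stands at B3LYP/def2-SVP and use that value at B3LYP-D3(BJ)/def2-SVP: eight pairs out of ten stay within 1.8 kcal/mol; in 21 of the 25 ranked pairs the lower member stays the same; single reaction energies are shifted at least twice as much, 6.6 kcal/mol against 1.2 kcal/mol in the median; the accuracy of either level is not what these counts test.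

The rule, applied to this pair, misses by 0.3 kcal/mol, within the 1.8 kcal/mol allowed; the trifluoromethoxy member lies lower at B3LYP/def2-SVP, while at B3LYP-D3(BJ)/def2-SVP no lower member can be named.

How often such an estimate holds was counted on some computed cases of the class; for further cases it may hold less often.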